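At the reactant end of the path stand two partners, and the reaction as drawn is `Fc1c(F)c(F)c(/[CH:1]=[S+:8]/[O-:9])c(F)c1F.CS[CH:6]=[CH2:4]>>CS[C@H:6]1[C@@H:1](c2c(F)c(F)c(F)c(F)c2F)[S:8][O:9][CH2:4]1`.

The molecule on the left has a chain of three atoms. C1 carries one hydrogen and a pentafluorophenyl ring, and a double bond joins it to S8. S8 is joined to O9, and the drawing places a formal plus charge on S8 and a formal minus charge on O9. In the molecule on the right, C6 and C4 share a double bond. C6 carries one hydrogen and the methylthio group, and C4 is a methylene end.

Two bonds form: C1-C6 and O9-C4. The carbon with the methylthio group is thus joined to C1, and the methylene end is joined to O9. C1-S8 drops to a single bond, and so does C6-C4. The product as drawn holds a ring of five atoms, read round as C1, S8, O9, C4 and C6, with the pentafluorophenyl ring on C1 and the methylthio group on C6. Its drawing carries no formal charges.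

As drawn, from left to right, this step is a 1,3-dipolar cycloaddition of a sulfine (a thiocarbonyl oxide) to an alkene.

The level is B3LYP-D3(BJ)/def2-SVP in the gas phase and the energies are given in electronic energy, unless something else is named; a barrier is counted from the complex of the two partners. By bond order is meant the Wiberg bond order in the IAO basis, by charge the IAO charge. C1 and C6 are the atoms of one new bond, and O9 and C4 are the atoms of the other.

Where do these four atoms stand partway up the climb, and how high is the energy there? In the calculation, at 24% of the stretch of the path in which the bonds change the electronic energy at B3LYP-D3(BJ)/def2-SVP in the gas phase is 13.7 kcal/mol above the complex of the two partners, with C1-C6 at 2.56 Å (bond order 0.11), O9-C4 at 2.27 Å (0.16).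

Where on the stretch in which the bonds change does the transition state lie? The transition state lies at 49% of the stretch of the path in which the bonds change. Judged by how far the bond changes have come, the transition state is early. Along the path the bonds change in one stage.

How high is the barrier? The calculation gives a barrier of 19.7 kcal/mol in electronic energy above the complex of the two partners at B3LYP-D3(BJ)/def2-SVP in the gas phase. Beside it stands a barrier of 27.0 kcal/mol in electronic energy above the complex of the two partners at ωB97M-V/def2-TZVP//B3LYP-D3(BJ)/def2-SVP in the gas phase.

Where do C1-C6 and O9-C4 stand just past the transition state? In the calculation, at 51% of the stretch of the path in which the bonds change the electronic energy at B3LYP-D3(BJ)/def2-SVP in the gas phase is 19.7 kcal/mol above the complex of the two partners, with C1-C6 at 2.28 Å (bond order 0.35), O9-C4 at 1.96 Å (0.46). The point at 51% of that stretch is not the path's end: its energy stands 44.8 kcal/mol above the minimum at the product end of the path. The step as a whole has a reaction energy of -25.1 kcal/mol in electronic energy between the minima at the two ends of the path at B3LYP-D3(BJ)/def2-SVP in the gas phase.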